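`O=[C:7]=[CH:6]Br.C1COC(C[CH:9]=[O:4])O1>>O=[C:7]1[C@@H:6](Br)[C@H:9](CC2OCCO2)[O:4]1`

`O=[C:7]=[CH:6]F.C1COC(C[CH:9]=[O:4])O1>>O=[C:7]1[C@H:6](F)[C@@H:9](CC2OCCO2)[O:4]1`

Taken from left to right as drawn, the one reaction is a [2+2] cycloaddition of a ketene with a carbonyl compound to a beta-lactone and so is the other.

What stays the same in the bromo member and the fluoro member is the aldehyde on the left-hand side: its carbonyl carbon C9 is doubly bonded to O4, and a methylene group links C9 to a dioxolane ring. Beside the aldehyde stands a ketene, in which C7 is doubly bonded to an oxygen and to C6, and C6 carries one hydrogen and a halogen. On the right-hand side of each reaction stands a single molecule, a beta-lactone with a four-membered ring. The right-hand side has two bonds that the left-hand side lacks: C6-C9 and C7-O4 are new, and they close the ring, whose atoms run C6, C7, O4, C9. C6-C7 drops to a single bond, and C9-O4 drops to a single bond. The one group that is changed is the halogen: a bromine atom in the bromo member, a fluorine atom in the fluoro member. On the left-hand side it sits on C6, an atom whose bonds change. On the right-hand side it sits on C6 again, now a ring carbon bonded to C7 and C9.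

The same structures, those optimised in the gas phase, are used in both media; right-hand side less left-hand side, taken between the separate, relaxed molecules of the two sides: that is either member's reaction energy; the reaction energies compared are electronic ones, from the single level B3LYP-D3(BJ)/def2-SVP; reaction energies are ranked with their signs, the more negative being the lower, and not ranked at 1.0 kcal/mol or less apart. In the gas phase the bromo member shows a reaction energy of -40.3 kcal/mol, the fluoro member one of -48.0 kcal/mol: a difference of 7.7 kcal/mol, and the fluoro member lies lower. The bromo member's reaction energy in a conductor-like polarizable continuum model of acetonitrile amounts to -39.5 kcal/mol, the fluoro member's to -47.2 kcal/mol; the two differ by 7.7 kcal/mol, with the fluoro member the lower. The difference, the fluoro member's reaction energy less the bromo member's, is itself a reaction energy: that of a formal exchange, the fluoro member's reaction run forwards and the bromo member's run backwards. The shifts from the gas phase to the conductor-like model of acetonitrile are +0.8 kcal/mol (the bromo member) and +0.8 kcal/mol (the fluoro member); the difference is -7.7 kcal/mol both times: unchanged to the tenth. Within the class (461 counted pairs from 357 reactions), a reaction energy shifts by 0.5 kcal/mol in the median, a difference by 0.3 kcal/mol (sizes only); eight in ten differences change by 0.8 kcal/mol at most; ranking is possible in the gas phase for 393 pairs: in the conductor-like model of acetonitrile the ranking comes out the same in 383, opposite in none, too close to call in 10; this pair was itself counted. Looking ahead to the next pair of this class, no correction is applied: the difference in the gas phase is taken over in the conductor-like model of acetonitrile, and eight times out of ten that misses by 0.8 kcal/mol or less; in 383 of the 393 ranked pairs the lower member stays the same; for a single reaction energy the median shift is 0.5 kcal/mol, above the difference's 0.3 kcal/mol yet under two times that; whether the continuum model is right in itself, these counts do not say. In this pair the difference is the same to the tenth at both settings, within the rule's 0.8 kcal/mol; in the gas phase as in the conductor-like model of acetonitrile, the lower reaction energy belongs to the fluoro member.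

How often such an estimate holds was counted on some computed cases of the class; for further cases it may hold less often.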